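The left side of `C[C@@H:8]1[C:4](=O)[CH:3]=[C:9]1c1ccco1>>C/[CH:8]=[C:9](\c1ccco1)[CH:3]=[C:4]=O` is a four-membered ring. Substituents, going round it: C8 carries a methyl group and one hydrogen, C4 is the carbonyl carbon, C3 carries one hydrogen, and C9 carries a furan ring through a ring carbon of the furan. C3 and C9 share the ring double bond. C8 has two ring neighbours, the carbonyl carbon C4 and the furan-bearing C9. On the right the ring is gone, and C4 keeps its oxygen at the end of an open chain.

The step drawn here, read from left to right, is an electrocyclic ring opening of a cyclobutenone to a vinylketene.

Bookkeeping from the drawing: one bond breaks, C4-C8, and none forms. C3-C9 drops to a single bond. C4-C3 rises to a double bond, and C9-C8 rises to a double bond as well. All of this has to happen across the same four carbons, and the furan ring and the methyl group sit directly on that set of atoms.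

Open points. How long is the breaking bond at the transition state? How far have the other three bonds moved by then? Does charge shift between C4 and C8 as they part? How high is the climb, and where does the step end?

Length of the breaking bond: the calculation has C4-C8 at 1.57 Å at the reactant end of the path and C4-C8 at 2.11 Å at the transition state.

Bond orders are Wiberg bond orders in the IAO basis and charges are IAO charges, at B3LYP-D3(BJ)/def2-SVP. For the bond that breaks, the transition state has a bond order of 0.42 for C4-C8 at the transition state, and C4-C8 has made 56% of its change in bond order. The three remaining bonds of the ring come out at a bond order of 1.37 for C4-C3, a bond order of 1.28 for C9-C8 and a bond order of 1.32 for C3-C9.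

Now the charge question, atom by atom. The carbonyl carbon has a charge of 0.37 e on C4 at the reactant end of the path and a charge of 0.38 e on C4 at the transition state. The methyl-bearing carbon has a charge of -0.14 e on C8 at the reactant end of the path and a charge of -0.20 e on C8 at the transition state.

Where between the two ends does this structure lie? This is a central transition state. And how many stages are there on the way? The path has a single stage.

Energies next. Read every energy as electronic energy at ωB97M-V/def2-TZVP on geometries from B3LYP-D3(BJ)/def2-SVP in the gas phase unless the sentence names something else, and every barrier as measured from the minimum at the reactant end of the path. For the climb, the ring opening has a barrier in electronic energy above the minimum at the reactant end of the path at ωB97M-V/def2-TZVP//B3LYP-D3(BJ)/def2-SVP in the gas phase that comes to 27.9 kcal/mol. For the end of the step, the calculation gives a reaction energy in electronic energy between the minima at the two ends of the path at ωB97M-V/def2-TZVP//B3LYP-D3(BJ)/def2-SVP in the gas phase that comes to 3.2 kcal/mol.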